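`C/[N:7]=[N+:6](\C)[N-:1]c1c(F)c(F)c(F)c(F)c1F.Br[C:5]#[CH:9]>>C[N:7]1[N:6](C)[N:1](c2c(F)c(F)c(F)c(F)c2F)[CH:9]=[C:5]1Br`

`C/[N:7]=[N+:6](\C)[N-:1]c1ccccc1.Br[C:5]#[CH:9]>>C[N:7]1[N:6](C)[N:1](c2ccccc2)[CH:9]=[C:5]1Br`

The pair shown is made of two reactions of a single class: from left to right as drawn, a 1,3-dipolar cycloaddition of an azimine to an alkyne each time.

The one change between the two structures is the group on N1: the pentafluorophenyl member has a six-membered carbon ring with fluorine on its five free ring carbons, and the phenyl member has hydrogen on those carbons. On the left-hand side of each reaction stand two molecules. One is the azimine, an open chain of three nitrogens, N7, N6 and N1, with a methyl group on N7 and another on N6; N6 carries the positive formal charge and N1 the negative one. The other is bromoacetylene, with bromine on C5 and hydrogen on C9. On the right-hand side of each reaction stands one molecule, built around a ring of five atoms: N7, N6, N1, C9 and C5, with the formal charges gone. The right-hand side has two bonds that the left-hand side lacks, N7-C5 and N1-C9. No bond is gone outright as drawn, but N7-N6 drops to a single bond, and C5-C9, a triple bond on the left, is a double bond on the right. The changed group is bonded directly to N1 on both sides, so it sits on an atom whose bonds change: the atom that takes up the new bond to C9. The fluorines of the pentafluorophenyl member stand further off, on the ring carbons beyond the one attached to N1.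

Reaction energies are ranked with their signs, the more negative being the lower, and not ranked at 1.0 kcal/mol or less apart; neither the kind of energy nor the level changes: each number is an electronic reaction energy at B3LYP-D3(BJ)/def2-SVP; structures are not part of the comparison: reactants and products are the gas-phase ones in both media; for both members the reaction energy is taken between the separate, relaxed molecules of the two sides, right-hand side less left-hand side.

In the gas phase, -58.0 kcal/mol is computed as the reaction energy of the pentafluorophenyl member, -71.4 kcal/mol as that of the phenyl member, so that the phenyl member lies 13.4 kcal/mol lower.

The reaction energies in a conductor-like polarizable continuum model of acetonitrile are -52.0 kcal/mol (the pentafluorophenyl member) and -63.3 kcal/mol (the phenyl member); the two differ by 11.3 kcal/mol, with the phenyl member the lower.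

The difference, the phenyl member's reaction energy less the pentafluorophenyl member's, is itself a reaction energy: that of a formal exchange, the phenyl member's reaction run forwards and the pentafluorophenyl member's run backwards.

As the medium changes, the pentafluorophenyl member's reaction energy shifts by +6.0 kcal/mol, the phenyl member's by +8.1 kcal/mol: the difference goes from -13.4 kcal/mol to -11.3 kcal/mol, a change of 2.1 kcal/mol.

Within the class (570 counted pairs from 377 reactions), a reaction energy shifts by 6.7 kcal/mol in the median, a difference by 1.4 kcal/mol (sizes only); eight in ten differences change by 3.1 kcal/mol at most; of 447 pairs with a lower member in the gas phase, that member is still the lower in the conductor-like model of acetonitrile in 399, the other one in 4, and the call is too close in 44; this pair was itself counted.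

In the case of one more pair from this class, take the difference in the conductor-like model of acetonitrile to be its value in the gas phase: within 3.1 kcal/mol of that value eight times out of ten; the lower member stays the lower in 399 of 447 pairs that can be ranked; single reaction energies are shifted at least twice as much, 6.7 kcal/mol against 1.4 kcal/mol in the median; the accuracy of the continuum model is not what these counts test.

The rule, applied to this pair, misses by 2.1 kcal/mol, within the 3.1 kcal/mol allowed; the phenyl member stays the lower member, in the gas phase and in the conductor-like model of acetonitrile.

How often such an estimate holds was counted on some computed cases of the class; for further cases it may hold less often.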